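How high is the barrier of this step? The answer starts from the drawing: `O=C(c1ccccc1)c1cc2c([nH]c1=O)CCC[C:5]2=[O:4].[FeH2:8]<-1<-2(<-[P:3](C)(C)CC[NH:6]2CC[P:7]1(C)C)<-[C-]#[O+]>>[FeH+:8]<-1<-2(<-[C-]#[O+])<-[NH:6](CC[P:3]1(C)C)CC[P:7]2(C)C.O=C(c1ccccc1)c1cc2c([nH]c1=O)CCC[C@@H:5]2[O-:4]`. What happens here is the shift of a hydride from a pincer complex of iron to a carbonyl group, as far as the ion pair. In the drawing C5-H8a forms while Fe8-H8a breaks. Behind both energies and geometries stands OrbMol v2, which is a neural network potential. Arrows in the drawing mark ligands that give both electrons of the bond. The ligands of Fe8 at the start include carbon monoxide and an amine pincer with two dimethylphosphino arms. The same metal also holds the hydride H8b, and H6 sits on N6. In the partner, the ketone carbon C5 belongs to a ring of carbons fused to a pyridone ring, and that pyridone ring carries a benzoyl group. At the start the two molecules form a single complex. The complex was taken as a singlet throughout.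

The forecaster had the drawing, the kind of step, the method and a note on the starting form, and no number. The forecaster reasoned that H8a sat opposite the other hydride H8b, each weakening the other's hold on Fe8, while the electron-rich phosphino arms and the amine pushed density onto the metal against only one carbon monoxide, and it judged H8a very hydridic. It took C5 as a fairly unhindered ketone carbon whose donation from the ring tempered its electrophilicity, a loss it saw offset by the withdrawing benzoyl group. It gave H6 a hydrogen bond to O4 as charge built there, stabilising the saddle point and the final pair and pre-organising the starting complex. It named the separation of charge as the main cost, with Fe8 also losing a strong bond to hydride and gaining an open site, but it reckoned that attraction kept the alkoxide and the cation together and left the ion pair only modestly uphill. From a slightly uphill step it inferred a saddle point somewhat late yet fairly central, and a low barrier.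

The calculation gave the following picture. C5-H8a comes to 1.58 Å in the transition state, and at the transition state Fe8-H8a stands at 1.64 Å. For C5-H8a at the saddle point the guess, 1.58 Å, equals what was computed. The forecast of 1.70 Å for Fe8-H8a at the saddle ended up 0.06 Å too long. O4···H6 measures 1.86 Å at the transition state, and at the transition state N6-H6 comes to 1.03 Å. At the saddle point O4-C5 measures 1.26 Å, and Fe8-H8b is 1.54 Å at the saddle. Fe8-N6 is 2.07 Å at the transition state, and at the transition state Fe8-P3 stands at 2.17 Å. At the transition state Fe8-P7 measures 2.20 Å. Bond lengths at the start and the end are left out, as too few were checked. OrbMol v2 aims to copy ωB97M-V/def2-TZVPD, and a small network trained at this level on like steps corrected the electronic energies. Zero-point energy is left out of the electronic energies, while a hydrogen moves in this step. The measure is gas-phase electronic energy, from the starting minimum. The step climbs over a 10.1 kcal/mol barrier. One conformer and arrangement of the partners was followed, and a lower one may exist. On the barrier the forecaster gave 9.5 kcal/mol, which is 0.6 kcal/mol too low. Counted from the start, the final form is 8.0 kcal/mol higher. The guess of 4.0 kcal/mol for end minus start came out 4.0 kcal/mol too low. The ion pair faces a return barrier of 2.1 kcal/mol. In one direction, forward or back, the barrier lies near the method's error. The step ends at an ion pair, in which O4 is held by H6 on N6. At the end H8a still bridges to Fe8, though no bond is drawn.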